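Student: How far does the barrier of this step differ from one level of theory to another: `COC/[CH:2]=[S+:3]/[O-:1].COC(=O)C[C:6]#[CH:4]>>COC[C@H:2]1[S:3][O:1][C:6](CC(=O)OC)=[CH:4]1`?

Tutor: Two bonds have to be made, C2-C4 and O1-C6. C2 is the sulfine carbon that carries the methoxymethyl group, and it bonds to C4, the terminal carbon of the alkyne. O1 bonds to C6, the alkyne carbon that carries the methylene group with its ester. Nothing in the drawing breaks outright. C2-S3 drops to a single bond, and C4-C6 goes from a triple bond to a double bond. Sulfur and oxygen stay joined in the product.

The step drawn here, read from left to right, is a 1,3-dipolar cycloaddition of a sulfine (a thiocarbonyl oxide) to an alkyne. This sulfine has two forms, and this step starts from the one with the larger group on carbon across from the oxygen; its barrier and reaction energy count from that form alone.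

At the saddle point the reacting atoms form a ring of five atoms. That saddle point and the minima on both sides were optimised at B3LYP-D3(BJ)/def2-SVP in the gas phase, and each of the other levels is a single point on those structures. Your question now has two parts. What does going to each other level do to the barrier? And how high is the barrier at each level?

The setting, unless another is named: electronic energy, B3LYP-D3(BJ)/def2-SVP, the gas phase, with a barrier measured from the separated molecules.

Take the shifts first, beginning with the dispersion term. At B3LYP-D3(BJ)/def2-SVP, in electronic energy, the D3(BJ) dispersion term lowers the barrier, counted from the separated molecules, by 7.6 kcal/mol. Next comes a level with another basis set and with no dispersion term: from B3LYP-D3(BJ)/def2-SVP to B3LYP/6-31G(d)//B3LYP-D3(BJ)/def2-SVP the barrier, counted from the separated molecules, rises by 7.6 kcal/mol; both barriers are in electronic energy in the gas phase. Now turn to a second functional, keeping the basis set of the geometry's own level: from B3LYP-D3(BJ)/def2-SVP to ωB97X-D/def2-SVP//B3LYP-D3(BJ)/def2-SVP the barrier, counted from the separated molecules, rises by 5.5 kcal/mol; both barriers are in electronic energy in the gas phase. With that same functional and another basis set, from B3LYP-D3(BJ)/def2-SVP to ωB97X-D/6-311+G(d,p)//B3LYP-D3(BJ)/def2-SVP the barrier, counted from the separated molecules, rises by 8.1 kcal/mol; both barriers are in electronic energy in the gas phase.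

Now the heights, in the same order. The structures as optimised give a 7.6 kcal/mol barrier at B3LYP-D3(BJ)/def2-SVP in the gas phase, in electronic energy, above the separated molecules. With the dispersion term taken away, the calculation has a 15.2 kcal/mol barrier at B3LYP/def2-SVP//B3LYP-D3(BJ)/def2-SVP in the gas phase, in electronic energy, above the separated molecules. Next in the row stands a 15.2 kcal/mol barrier at B3LYP/6-31G(d)//B3LYP-D3(BJ)/def2-SVP in the gas phase, in electronic energy, above the separated molecules. The second functional brings a 13.1 kcal/mol barrier at ωB97X-D/def2-SVP//B3LYP-D3(BJ)/def2-SVP in the gas phase, in electronic energy, above the separated molecules. The row closes with a 15.7 kcal/mol barrier at ωB97X-D/6-311+G(d,p)//B3LYP-D3(BJ)/def2-SVP in the gas phase, in electronic energy, above the separated molecules.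

You may also ask how the two sides of the step lie in energy at each of these levels. The geometry's own level opens with a -68.8 kcal/mol reaction energy at B3LYP-D3(BJ)/def2-SVP in the gas phase, in electronic energy, between the separate, relaxed molecules of the two sides. Beside it stands a -61.9 kcal/mol reaction energy at B3LYP/def2-SVP//B3LYP-D3(BJ)/def2-SVP in the gas phase, in electronic energy, between the separate, relaxed molecules of the two sides. Next comes a -60.5 kcal/mol reaction energy at B3LYP/6-31G(d)//B3LYP-D3(BJ)/def2-SVP in the gas phase, in electronic energy, between the separate, relaxed molecules of the two sides. The second functional brings a -72.6 kcal/mol reaction energy at ωB97X-D/def2-SVP//B3LYP-D3(BJ)/def2-SVP in the gas phase, in electronic energy, between the separate, relaxed molecules of the two sides. The row closes with a -63.4 kcal/mol reaction energy at ωB97X-D/6-311+G(d,p)//B3LYP-D3(BJ)/def2-SVP in the gas phase, in electronic energy, between the separate, relaxed molecules of the two sides. Outside that comparison, ωB97M-V/def2-TZVP, which benchmarks usually find more accurate, gives this step a barrier of 18.7 kcal/mol and a reaction energy of -55.3 kcal/mol on the same geometries.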